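The step reads as follows: `[Au+:5]<-1(<-[C:4]2N(CCN2c2c(C)cc(cc2C)C)c2c(cc(C)cc2C)C)<-[C:3](CN[C:1](=[O:2])Cc2c(-c3sccc3)oc(n2)-c2ccccc2)#[CH:6]1>>[Au:5](<-[C:4]1N(CCN1c1c(cc(C)cc1C)C)c1c(cc(cc1C)C)C)/[CH:6]=[C:3]1\C[NH+]=[C:1]([O:2]1)Cc1nc(oc1-c1sccc1)-c1ccccc1`. In the drawing C3-O2 forms while Au5-C3 breaks. What happens here is the attack of an amide oxygen on an alkyne bound to gold. The ligands on Au5 at the start include a dimesityl imidazolidinylidene carbene, and the same metal holds the terminal alkyne C3-C6 side-on. A methylene group links C3 to the amide nitrogen, and C1 carries O2 along with a second methylene group, which leads to an oxazole ring bearing a thienyl and a phenyl group. The energies and structures were obtained with a neural network potential named OrbMol v2. The system is a singly charged cation, taken without a counterion. In the final form, gold sits on C6 as a vinyl group, and a new ring holds C3, O2, C1, the protonated nitrogen and the methylene carbon.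

The forecaster was given the structures, the type of step, the method and a remark on the start, and no number. The forecaster took the cationic gold to draw electron density from the alkyne and to make the internal carbon C3 the electrophilic site, with attack by O2 closing a ring in exo fashion and leaving gold on C6 as a vinyl sigma bond. It judged that the saturated carbene would stabilise the developing gold-carbon bond while making the metal a weaker acceptor, and that the mesityl flanks would shield the gold without reaching O2. The oxygen seemed a strong nucleophile and the closure little strained, though the tether had to bend and the amide had to adopt the reactive conformation. From this it expected a modest barrier, perhaps raised a little by contacts between the amide and the cationic centre in the start. It reasoned that the end gained a carbon-oxygen sigma bond and a strong gold-vinyl bond and spread its charge across the protonated oxazoline, and it expected clear exothermicity. The saddle point was placed early to middling, with gold slipping toward C6.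

OrbMol v2 was fitted to ωB97M-V/def2-TZVPD; a small network taught at this level on like steps corrected its electronic energies. The electronic energies hold no zero-point energy. Values are gas-phase electronic energy, counted from the first minimum. This step has an activation barrier of 13.0 kcal/mol. A single initial conformer lies behind the barrier. The step ends 5.8 kcal/mol above its start, and the end form faces a return barrier of 7.2 kcal/mol.

At the top of the barrier C3-O2 is 1.92 Å, in the final form 1.49 Å, and Au5-C3 is 2.27 Å in the starting form, 2.70 Å at the top of the barrier and 2.91 Å in the final form. At the top of the barrier Au5-C6 comes to 2.09 Å; it is 2.21 Å in the starting form and 2.04 Å in the final form. C6-C3 goes from 1.22 Å through 1.26 Å at the top of the barrier to 1.31 Å, and O2-C1 reads 1.25 Å at the top of the barrier, against 1.21 Å in the starting form and 1.29 Å in the final form. The angle Au5-C6-C3 is 77° in the starting form, 105° at the top of the barrier and 119° in the final form, and at the top of the barrier the angle C4-Au5-C6 is 171°, in the final form 164°.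

The guess of 11.0 kcal/mol for the barrier came out 2.0 kcal/mol too low, and on end minus start the forecaster said -14.0 kcal/mol, which is 19.8 kcal/mol too low. The guess of 2.10 Å for C3-O2 in the transition state came out 0.18 Å too long, and the forecast of 2.60 Å for Au5-C3 at the saddle point came out 0.10 Å too short. Only this step of the cycle was calculated.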